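Which bonds are gone on the product side of this step, which are new, and what sits at each atom that takes part? The drawing `COC(=O)[C:5]1=[C:7](OC(C)C)[CH2:4][S:9](=O)(=O)[CH2:8]1>>COC(=O)[C:5]([C:7](OC(C)C)=[CH2:4])=[CH2:8].O=[S:9]=O` has the sulfur S9 bearing two oxo oxygens, with the methylene carbons C4 and C8 as its carbon neighbours; C4 is attached to C7, which carries an isopropoxy group through its oxygen, and C8 is attached to C5, which carries a methyl ester group through its carbonyl carbon. The step drawn here, read from left to right, is a cheletropic loss of sulfur dioxide from a 3-sulfolene to a diene. The reactant is a single ring of five atoms, S9, C4, C7, C5 and C8, whose one carbon-carbon double bond lies between C5 and C7. Neither C5 nor C7 has a hydrogen as drawn, and C4 and C8 have two hydrogens each. The product side holds two separate molecules: sulfur dioxide, in which S9 has no carbon partner, and an open-chain diene with the carbon chain C4, C7, C5, C8. C4-S9 breaks, and C8-S9 breaks as well. C4-C7 rises to a double bond, C5-C8 rises to a double bond, and C7-C5 drops to a single bond. In the diene, C4 and C8 are the two methylene ends, and the isopropoxy and ester groups stand on the neighbouring inner carbons. Electronic energies in the gas phase are used throughout; by reaction energy is meant the difference between the separate, relaxed molecules of the two sides; the geometries come from B3LYP-D3(BJ)/def2-SVP and stay the same at both levels. This step's reaction energy is 9.9 kcal/mol at B3LYP-D3(BJ)/def2-SVP and 18.5 kcal/mol at ωB97M-V/def2-TZVP: the reaction energy shifts by +8.6 kcal/mol. Over 493 counted steps of this class, the same change of level shifts the reaction energy by +8.8 kcal/mol in the median, by +7.6 kcal/mol to +10.1 kcal/mol in eight of ten; this step is among those counted and lies inside that span. As to a further step of the class, add 8.8 kcal/mol to its reaction energy at B3LYP-D3(BJ)/def2-SVP to estimate the one at ωB97M-V/def2-TZVP, usually to within 1.3 kcal/mol (how far the span above reaches from its median); the margin is on the shift between the two levels alone, not on how accurate either level is. This step by the rule: 9.9 kcal/mol plus 8.8 kcal/mol comes to 18.7 kcal/mol, against 18.5 kcal/mol at ωB97M-V/def2-TZVP; 0.2 kcal/mol apart, inside the margin.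

How often such an estimate holds was counted on some computed cases of the class; for further cases it may hold less often.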